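`CC[N+:7](=[CH2:1])[O-:2].C[C:6](C(F)(F)F)=[CH2:4]`

An ethyl group sits on the nitrogen N7 of one molecule, and a methyl and a trifluoromethyl group sit on C6 of the other: `CC[N+:7](=[CH2:1])[O-:2].C[C:6](C(F)(F)F)=[CH2:4]>>CC[N:7]1[CH2:1][CH2:4][C@:6](C)(C(F)(F)F)[O:2]1`.

The step drawn here, read from left to right, is a 1,3-dipolar cycloaddition of a nitrone to an alkene.

What does each molecule bring to the reacting atoms? In `[CH2:1]=[N+:7]([O-:2])CC`, N7 bears a positive formal charge, is double-bonded to the methylene carbon C1 and is single-bonded to O2, which bears a negative formal charge. In `[CH2:4]=[C:6](C)C(F)(F)F`, the methylene carbon C4 is double-bonded to C6.

Which bonds change between these atoms? C1-C4 forms between the two methylene carbons, and O2-C6 forms at the carbon that holds the methyl and trifluoromethyl groups. C1-N7 drops to a single bond, and C4-C6 drops to a single bond.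

What does the product look like as drawn? N7, C1, C4, C6 and O2 make up a five-membered ring, and neither N7 nor O2 bears a formal charge. C6 is a stereocentre, drawn with one configuration.

What shape does the saddle point take? It is endo, with methyl as the reference group on the alkene.

All barriers rest on electronic energies from B3LYP-D3(BJ)/def2-SVP; as its zero a barrier has the separated molecules; the structures are the gas-phase ones throughout, and a solvent model is laid on them in single-point calculations.

The barrier of this step is 7.6 kcal/mol in a conductor-like polarizable continuum model of acetonitrile, 6.5 kcal/mol in the SMD (solvation model based on density) continuum model of acetonitrile: a change of -1.1 kcal/mol.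

Across the 513 steps counted in this class, the shifts centre on a median of -0.6 kcal/mol, with eight of ten inside -1.0 kcal/mol to -0.1 kcal/mol; this step belongs to those counted and lies below that span.

If a further step of this class is in question, the estimate of the barrier in the SMD model of acetonitrile is the value in the conductor-like model of acetonitrile less 0.6 kcal/mol; the margin that goes with the estimate is 0.5 kcal/mol, the farthest that the span runs from its median; the margin is as wide as the shift scatters in the class and says nothing of a model's accuracy; more than half of the median shift is margin here (0.5 kcal/mol of 0.6 kcal/mol): the direction carries to a further step, the size much less so.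

On the present step 7.6 kcal/mol less 0.6 kcal/mol comes out at 7.0 kcal/mol; the calculation in the SMD model of acetonitrile gives 6.5 kcal/mol, so that 0.5 kcal/mol lies between the two, inside the margin; with nothing taken off the gap would be 1.1 kcal/mol; a step past the span's end nearer the median may still be inside the margin, which goes by the longer side.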